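How far have the new bonds come when this pair reaches the top of its climb? I start from the drawing: `COC(=O)C[C:9]#[N+:4][S-:2].C[C:8](C)=[N:3]CC#N>>COC(=O)C[C:9]1=[N:4][S:2][N:3](CC#N)[C:8]1(C)C`. The step drawn here, read from left to right, is a 1,3-dipolar cycloaddition of a nitrile sulfide to an imine. This way round is one of two ways in which these two partners could add; calculation alone does not settle which way such partners take in an experiment. Partner A is `COC(=O)C[C:9]#[N+:4][S-:2]`, which bears S2, N4 and C9, and partner B is `C[C:8](C)=[N:3]CC#N`, which bears N3 and C8.

I read the atoms. C9 carries a methylene joined to the ester group. C9 is triple-bonded to N4, and N4 holds S2. N4 bears a formal plus and S2 a formal minus. C8 carries two methyl groups and is double-bonded to N3. N3 also carries a methylene that ends in the cyano group. Now the bonds. C9-C8 forms. S2-N3 forms. C8-N3 drops to a single bond. C9-N4 is drawn triple on the left and double on the right. The product holds a five-membered ring, and its formal charges are gone.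

Three things stay open. How far has each bond come? Which partner gives electrons? What does the bending cost?

I go to the saddle point, which has a single imaginary frequency of 399i cm-1. The optimised structure shows lengths of 2.11 Å for C9-C8 and 2.52 Å for S2-N3 at the transition state. I set these beside the finished ring, with C9-C8 measuring 1.55 Å at the product end of the path and S2-N3 measuring 1.76 Å. Charges are IAO charges and bond orders are Wiberg bond orders in the IAO basis. The calculation finds a bond order of 0.37 for C9-C8 at the transition state and a bond order of 0.30 for S2-N3. For the drawn multiple bonds, I read a bond order of 2.06 for C9-N4 and a bond order of 1.50 for C8-N3. How far is that along the way? C9-C8 stands at 39% of its change in bond order, and S2-N3 stands at 32% of its change in bond order. On average the two forming bonds stand at 36% of their change in bond order. I commit to the position: this is an early transition state. And the shape of the path? Along the path the bonds change in one stage.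

Now the electrons. I compare the two orbital pairings: the gap from the HOMO of partner B to the LUMO of partner A at B3LYP-D3(BJ)/def2-SVP, 6.5 eV, is larger than the gap from the HOMO of partner A to the LUMO of partner B at B3LYP-D3(BJ)/def2-SVP, 5.2 eV. Then I look at the sulfur end, setting S2 with a charge of -0.13 e at the reactant end of the path beside S2 with a charge of 0.16 e at the transition state. At the imine carbon I set C8 with a charge of 0.22 e at the reactant end of the path beside C8 with a charge of 0.14 e at the transition state.

Energies come next. The level is B3LYP-D3(BJ)/def2-SVP in the gas phase, the energies are given in enthalpy and a barrier is counted from the separated molecules, unless something else is named. What does shaping each partner cost? In the calculation, the 22.7 kcal/mol of electronic energy to distort partner A, the 11.7 kcal/mol of electronic energy to distort partner B and the electronic interaction energy of -26.8 kcal/mol between them add up to the barrier of 7.6 kcal/mol in electronic energy above the separated molecules at B3LYP-D3(BJ)/def2-SVP in the gas phase. How high is the climb in enthalpy? Here, keeping the structures of the saddle point and of the minima on both sides as B3LYP-D3(BJ)/def2-SVP gave them, the barrier in enthalpy above the separated molecules in the gas phase is 8.4 kcal/mol at B3LYP-D3(BJ)/def2-SVP, 15.6 kcal/mol at M06-2X/6-311+G(d,p), 14.9 kcal/mol at M06-2X/6-31G(d) and 8.5 kcal/mol at PBE0-D3(BJ)/def2-SVP. Where does the step end? I arrive at a reaction energy that comes to -28.4 kcal/mol between the separate, relaxed molecules of the two sides, in enthalpy at B3LYP-D3(BJ)/def2-SVP in the gas phase.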